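`n1c(nc2[n:5]([c:9](-[c:3]3[cH:4]ccc[c:6]3[Cl:2])[n:1]c2c1N1CCN(CC1)CC)[CH3:8])C`

A: Start with the core, a purine: a pyrimidine ring fused to an imidazole ring. The pyrimidine ring carries a methyl group and a piperazine ring, which holds an ethyl group on its far nitrogen. The imidazole carbon C9 sits between N1 and N5, and a single bond joins it to C3 of a chlorophenyl ring. Here is the whole molecule: `n1c(nc2[n:5]([c:9](-[c:3]3[cH:4]ccc[c:6]3[Cl:2])[n:1]c2c1N1CCN(CC1)CC)[CH3:8])C`

B: Which part turns?

A: The chlorophenyl ring turns about C3-C9, against the purine. The step is a rotation around the bond linking two aromatic rings, through the flat form.

B: Which atoms stand on each side of that bond?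

A: Next to the axis, C4 bears a hydrogen, C6 bears a chlorine, N1 is bare and N5 bears a methyl group.

B: Then which pairs meet as the ring goes through the plane?

A: In the flat form C6 lines up with N1, and C4 with N5.

B: That leaves the open questions. How tight does the chlorine get against the purine edge, does the hinge give way, and how high is the top?

A: OrbMol v2 (a neural network potential) provided energies and geometries. At the outset the angle between the two ring planes is about 60°, at the top 0°, at the finish about 60°. The dihedral angle C6-C3-C9-N5 measures 180° at the top.

B: And the contacts along each edge at the top?

A: On the edge where C6 faces N1, the closest contact at the top is Cl2···N1 at 2.86 Å. On the edge where C4 faces N5, the closest contact at the top is H4···H8 at 2.04 Å. The potential approximates ωB97M-V with def2-TZVPD.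

B: Does the hinge itself move?

A: The angle C6-C3-C9 goes from 122° through 123° at the top to 122°. C3-C9 stays at 1.48 Å throughout.

B: Now the energies, please.

A: Energies are gas-phase electronic energy, counted from the starting form, if nothing else is said. The path crosses a saddle point 6.8 kcal/mol above the start in electronic energy and presents a barrier of 8.6 kcal/mol in free energy at 298 K, Grimme's treatment of low modes. The path started from a single initial conformer.

B: How do the start and the finish compare?

A: End minus start comes to 0.7 kcal/mol in electronic energy, and the two count as level. In free energy at 298 K the end lies at 0.3 kcal/mol against the start.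

B: Does all this cover the other passage of the ring as well?

A: Only this passage was computed, not the one that brings C6 past N5.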